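The bonds to be made in `[CH2:9]=[S+:7][O-:1].C[C:2]#[C:5]C=O>>C[C:2]1=[C:5](C=O)[CH2:9][S:7][O:1]1` are C9-C5 and O1-C2; two bonds form, and none breaks outright. As drawn, from left to right, this step is a 1,3-dipolar cycloaddition of a sulfine (a thiocarbonyl oxide) to an alkyne. The sulfine is `[CH2:9]=[S+:7][O-:1]`, a chain of three atoms: C9, S7 and O1. C9 is a methylene end with two hydrogens, joined to S7 by a double bond. S7 bears a formal positive charge, and O1, the terminal oxygen, bears a formal negative charge, so the two charges stand on neighbouring atoms. The alkyne is `C[C:2]#[C:5]C=O`. Its carbons C2 and C5 are joined by a triple bond, the methyl group sits on C2, and the formyl group sits on C5, with the aldehyde carbon directly bonded to C5. Neither alkyne carbon bears a hydrogen.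

Counted atom by atom, the groups at the reacting centres are few: C9 carries two hydrogens, C2 a methyl group, C5 a formyl group, and S7 and O1 carry no group at all. The two ends of the sulfine chain are the atoms that bond to the alkyne. C9 is joined to C5, the carbon with the formyl group, and O1 is joined to C2, the carbon with the methyl group. One new bond is thus a carbon-carbon bond and the other a carbon-oxygen bond.

In the product `C[C:2]1=[C:5](C=O)[CH2:9][S:7][O:1]1`, the atoms C2, C5, C9, S7 and O1 make up a five-membered ring. Going round it, O1 is bonded to C2, C2 to C5, C5 to C9, C9 to S7, and S7 back to O1. C9-S7 drops to a single bond. C5-C2, a triple bond in the alkyne, drops to a double bond, and this double bond lies within the ring. S7-O1 is drawn as a single bond on both sides of the reaction. The product is drawn without formal charges. C9 is now a ring methylene between S7 and C5, and the methyl and formyl groups stand unchanged on the neighbouring ring atoms C2 and C5. At the saddle point the reacting atoms form a ring of five atoms.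

At B3LYP-D3(BJ)/def2-SVP in the gas phase: electronic energies, counted from the complex of the two partners; a bond's progress is the share made of its change in Wiberg bond order between the path's two ends. 16.5 kcal/mol up to the saddle point, -64.8 kcal/mol from end to end of the path. The saddle point in numbers: C9-C5 2.12 Å (bond order 0.37) and O1-C2 2.33 Å (bond order 0.24). 29%: so far, on the mean, the two forming bonds have come at the saddle point; over 405 steps of the class, computed alike, the median is 30%, and the middle eight tenths run from 28% to 31%: this step lies at the lower edge of that span, within a point of its end. Of these steps the half with a reaction energy of -57.5 kcal/mol or under has its saddle points at a median of 29%, the other half at 30%: within a point of each other: in this class the two halves do not part; this step is of the more downhill half. Over 87 classes computed alike the classes' saddle points lie at a median of 27% in the most downhill third of the classes, by their median reaction energies (-107.9 kcal/mol to -31.5 kcal/mol), of 39% in the middle third and of 51% in the third at the uphill end (-9.5 kcal/mol to +39.7 kcal/mol); this step's class, at -57.5 kcal/mol, stands in the first third; for related steps textbooks know this direction, the more downhill the earlier the saddle point, as the Hammond postulate. A next step of this step's class has 2 points to allow for around the class's median: eight of ten or more of its steps keep within that. A basis as small as def2-SVP describes oxidised sulfur poorly. On the same geometries the more reliable ωB97M-V/def2-TZVP gives this step a barrier of 24.2 kcal/mol and a reaction energy of -54.5 kcal/mol. At ωB97M-V/def2-TZVP the median reaction energy for this step's class would be about -50 kcal/mol in place of -57.5 kcal/mol.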